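Notes to self, starting at the reactant end of the path, where every bond still stands as drawn. The whole step: `COC[C@@H:1]([CH:9]=[CH2:6])[N+:7](C)(C)[O-:2]>>COC/[CH:1]=[CH:9]\[CH2:6][O:2][N:7](C)C`. The step drawn here, read from left to right, is a [2,3]-Meisenheimer rearrangement of an allylic amine oxide.

Left side first, `[CH2:6]=[CH:9][C@H:1](COC)[N+:7](C)(C)[O-:2]`, atom by atom. C1 is a stereocentre and carries a hydrogen, the methoxymethyl group, the vinyl group and N7. The vinyl group is C9 joined by a double bond to the terminal methylene carbon C6. N7 carries two methyl groups and O2, with a formal positive charge on nitrogen and a formal negative charge on oxygen. The chain to keep in mind runs O2, N7, C1, C9, C6, with O2 at one end and C6 at the other.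

Now the right side, `COC/[CH:1]=[CH:9]\[CH2:6][O:2][N:7](C)C`. O2 is bonded to C6 and to N7, N7 keeps its two methyl groups, and neither atom carries a formal charge. C1 and C9 are joined by a double bond, and C1 is an alkene carbon that still holds the methoxymethyl group, so the stereocentre of the left side is gone from the drawing. Setting the two sides against each other: C6-O2 forms and C1-N7 breaks. C9-C1 rises to a double bond, and C6-C9 drops to a single bond. The nitrogen-oxygen bond is drawn on both sides.

The conventions come next. The level is B3LYP-D3(BJ)/def2-SVP in the gas phase, the energies are given in electronic energy and a barrier is counted from the minimum at the reactant end of the path, unless something else is named. By bond order is meant the Wiberg bond order in the IAO basis, by charge the IAO charge.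

The two bonds to watch along the path are C6-O2 and C1-N7. The point at 25% of the stretch of the path in which the bonds change has an electronic energy at B3LYP-D3(BJ)/def2-SVP in the gas phase of 10.8 kcal/mol above the minimum at the reactant end of the path, with 2.53 Å for C6-O2 (bond order 0.12), 1.94 Å for C1-N7 (0.54).

Then the top of the path. Where does the transition state lie? The transition state lies at 50% of the stretch of the path in which the bonds change. How high does it stand? This saddle point carries a 12.5 kcal/mol barrier at B3LYP-D3(BJ)/def2-SVP in the gas phase, in electronic energy, above the minimum at the reactant end of the path. Beside that comes a 22.9 kcal/mol barrier at ωB97M-V/def2-TZVP//B3LYP-D3(BJ)/def2-SVP in the gas phase, in electronic energy, above the minimum at the reactant end of the path. Which of C1-N7 and C6-O2 has come further at the transition state? At the transition state, C6-O2 is less advanced than C1-N7. And is this transition state early, central or late? At the transition state the two forming and breaking bonds stand, on average, at 46% of their change in bond order; under 40% counts as early and over 60% as late, so it is central; the per cent of the stretch measures something else, the place on the way. As for the profile, the path runs in one stage.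

Back to C6 and O2, and to C1 and N7. The point at 99% of the stretch of the path in which the bonds change has an electronic energy at B3LYP-D3(BJ)/def2-SVP in the gas phase of 2.1 kcal/mol below the minimum at the reactant end of the path, with 1.49 Å for C6-O2 (bond order 0.89), 2.61 Å for C1-N7 (0.04). The point at 99% of that stretch is not the path's end: its energy stands 13.0 kcal/mol above the minimum at the product end of the path. The step as a whole comes out at a -15.1 kcal/mol reaction energy at B3LYP-D3(BJ)/def2-SVP in the gas phase, in electronic energy, between the minima at the two ends of the path.

Do C1-N7 and C6-O2 change together or one after the other? Along the path C1-N7 changes before C6-O2. And at what place on the stretch does each bond reach the middle of its change? C1-N7 reaches half of its change at 37% of the stretch of the path in which the bonds change, and C6-O2 reaches half of its change at 67% of that stretch.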